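How does boron get from carbon to oxygen in this molecule?

Good question; let us begin with the drawing and read it atom by atom. The reaction as drawn is `CS(=O)(=O)O[B:9](OS(C)(=O)=O)[CH2:6][C:2](C)=[O:7]>>CS(=O)(=O)O[B:9](OS(C)(=O)=O)[O:7][C:2](C)=[CH2:6]`. On the left, B9 carries two methanesulfonate groups, each joined through an oxygen, and its third bond goes to the methylene carbon C6. C6 is bonded to C2, and C2 bears a methyl group and a double bond to O7. On the right, B9 keeps both methanesulfonate groups, and its third bond goes to O7. C2 still bears the methyl group, and C6 has become a methylene end, double bonded to C2.

As drawn, from left to right, this step is a 1,3-shift of boron from carbon to oxygen in an alpha-boryl ketone.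

Read the change bond by bond. B9-O7 forms and B9-C6 breaks. C6-C2 rises to a double bond, and C2-O7 drops to a single bond. The chain C6, C2, O7 holds three atoms, so boron ends up on the atom two bonds away from where it began. The methanesulfonate groups and the methyl group appear unchanged on both sides.

Before we walk along the path, here is how we count. Barriers are counted from the minimum at the reactant end of the path; unless something else is named they are given in electronic energy, in the gas phase, at B3LYP-D3(BJ)/def2-SVP. The charges are IAO charges and the bond orders are of Wiberg's kind, in the IAO basis.

The atom to keep your eye on is B9, with its bonds to C6 and O7. What do those two bonds look like in the middle of the stretch in which they change? 50% into the stretch of the path in which the bonds change, the electronic energy at B3LYP-D3(BJ)/def2-SVP in the gas phase stands at 16.0 kcal/mol above the minimum at the reactant end of the path; B9-O7 is 1.50 Å long (bond order 0.76), B9-C6 is 1.88 Å long (0.52).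

Where does the transition state lie? The transition state comes at 52% of the stretch of the path in which the bonds change. Judged by how far the bond changes have come, the transition state is central.

How high does that point stand? The calculation finds a barrier in electronic energy above the minimum at the reactant end of the path at B3LYP-D3(BJ)/def2-SVP in the gas phase that comes to 16.2 kcal/mol. Beside it stands a barrier in electronic energy above the minimum at the reactant end of the path at ωB97M-V/def2-TZVP//B3LYP-D3(BJ)/def2-SVP in the gas phase that comes to 13.7 kcal/mol. The path runs in one stage.

Turn back to B9 and its bonds to C6 and O7, at the close of that stretch. 99% into the stretch of the path in which the bonds change, the electronic energy at B3LYP-D3(BJ)/def2-SVP in the gas phase stands at 1.9 kcal/mol below the minimum at the reactant end of the path; B9-O7 is 1.36 Å long (bond order 1.07), B9-C6 is 2.79 Å long (0.02).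

The point at 99% of that stretch is not the path's end: its energy stands 7.3 kcal/mol above the minimum at the product end of the path. Last comes a reaction energy in electronic energy between the minima at the two ends of the path at B3LYP-D3(BJ)/def2-SVP in the gas phase that comes to -9.2 kcal/mol.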